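`FC(F)[C:6]([O:8][CH2:4][CH:5]=[CH2:3])=[CH2:2]`

C2-C3 forms and O8-C4 breaks when `FC(F)[C:6]([O:8][CH2:4][CH:5]=[CH2:3])=[CH2:2]` turns into `FC(F)[C:6](=[O:8])[CH2:2][CH2:3][CH:5]=[CH2:4]`. C6-O8 rises to a double bond and C4-C5 rises to a double bond, while C2-C6 drops to a single bond and C5-C3 drops to a single bond, all in the same step. The whole change reads `FC(F)[C:6]([O:8][CH2:4][CH:5]=[CH2:3])=[CH2:2]>>FC(F)[C:6](=[O:8])[CH2:2][CH2:3][CH:5]=[CH2:4]`.

Where do these bonds lie? Read along the chain, the atoms run C2, C6, O8, C4, C5, C3, with a double bond at each end. The new bond therefore joins the two ends of the chain, and the bond that breaks lies at its centre. The difluoromethyl group stays on C6 throughout.

Closing the chain gives a ring of six atoms at the transition state, and that ring can take one of two shapes, boat or chair. The bonds that change are the same on both paths, and so are the reactant and the product. The fork lies in the name of the shape alone. Bond orders serve here as the gauge of change, and the bond orders are of Wiberg's kind, in the IAO basis, at B3LYP-D3(BJ)/def2-SVP. How long are the two key bonds at each saddle point, how far have they come, and how high does each barrier stand?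

Take the boat path. Its optimised structure has C2-C3 at 2.40 Å and O8-C4 at 1.98 Å at the boat transition state. As for progress, on average the two forming and breaking bonds stand at 44% of their change in bond order.

The chair path runs through the same atoms. Its optimised structure has C2-C3 at 2.35 Å and O8-C4 at 1.93 Å at the chair transition state. As for progress, on average the two forming and breaking bonds stand at 42% of their change in bond order.

That leaves the barriers, both counted from one common zero. Barriers are counted from the reactant at its lowest located minimum; unless something else is named they are given in electronic energy, in the gas phase, at ωB97M-V/def2-TZVP//B3LYP-D3(BJ)/def2-SVP. Set side by side in the calculation, going from the boat path to the chair path lowers the barrier in electronic energy above the reactant at its lowest located minimum at ωB97M-V/def2-TZVP//B3LYP-D3(BJ)/def2-SVP in the gas phase by 4.8 kcal/mol, from 34.3 kcal/mol to 29.5 kcal/mol. On these barriers, the chair path is favoured over the boat path, of the paths computed.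

And the energy between the two ends of the reaction? The reaction energy in electronic energy between the separate, relaxed molecules of the two sides at ωB97M-V/def2-TZVP//B3LYP-D3(BJ)/def2-SVP in the gas phase on the boat path, -18.2 kcal/mol, and that on the chair path, -18.2 kcal/mol, are about the same.

What sets the two saddle points apart? Take the forming bond: C2-C3 at the boat transition state, 2.40 Å, is longer than that bond at the chair transition state, 2.35 Å. Then the breaking bond: O8-C4 at the chair transition state, 1.93 Å, is shorter than that bond at the boat transition state, 1.98 Å.

How much of the change in bond order has been made at each? The mean share of their change in bond order that the two forming and breaking bonds have made at the boat transition state, 44%, and that at the chair transition state, 42%, are about the same.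

Which of the two bonds has moved further within each structure? At the boat transition state, C2-C3 is less advanced than O8-C4, and at the chair transition state, O8-C4 is further along than C2-C3.

How evenly do the two bonds share the change? The synchronicity at the boat transition state, 0.67, is smaller than that at the chair transition state, 0.75.

Where along the path does each saddle point stand? The transition state is central in both paths.

The structures themselves come from a second method, which gives barriers as well: the barrier in electronic energy above the reactant at its lowest located minimum at B3LYP-D3(BJ)/def2-SVP in the gas phase on the chair path, 23.1 kcal/mol, is lower than that on the boat path, 27.7 kcal/mol.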